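`CC[C:2](=[O:4])[C@@:1](O)([O-:8])[CH:6](C)C`

Look at the two carbons at the centre of the reactant. C1 carries a hydroxyl group, the oxygen O8 with the negative charge, and an isopropyl group bound through C6. Next to it stands C2, a ketone carbon with an ethyl group and a double bond to O4. Here is the step: `CC[C:2](=[O:4])[C@@:1](O)([O-:8])[CH:6](C)C>>CC[C@:2]([O-:4])([C:1](O)=[O:8])[CH:6](C)C`.

What has to change? C1-C6 breaks, and C6-C2 forms, which moves the isopropyl group from C1 to C2. O8-C1 rises to a double bond. C2-O4 drops to a single bond, and the negative charge now stands on O4. The step drawn here, read from left to right, is a 1,2-shift of a carbon group in the hydroxide adduct of an aliphatic 1,2-diketone, the migration step of the benzilic acid rearrangement.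

How high is the barrier to this shift? And which barrier do you mean, when one saddle point can be quoted as several numbers? Let us fix the convention: the setting, unless another is named: electronic energy, ωB97M-V/def2-TZVP//B3LYP-D3(BJ)/ma-def2-SVP (with p functions on hydrogen), a conductor-like polarizable continuum model of water; a barrier is measured from the reactant at its lowest located minimum; the geometries were optimised in that medium too. The calculation gives a 25.0 kcal/mol barrier above the reactant at its lowest located minimum, in electronic energy at ωB97M-V/def2-TZVP//B3LYP-D3(BJ)/ma-def2-SVP (with p functions on hydrogen) in a conductor-like polarizable continuum model of water.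

What happens once the vibrations enter? You now have a 24.3 kcal/mol barrier above the reactant at its lowest located minimum, in electronic energy with zero-point energy at ωB97M-V/def2-TZVP//B3LYP-D3(BJ)/ma-def2-SVP (with p functions on hydrogen) in a conductor-like polarizable continuum model of water. The next kind of energy brings you to a 23.8 kcal/mol barrier above the reactant at its lowest located minimum, in enthalpy at ωB97M-V/def2-TZVP//B3LYP-D3(BJ)/ma-def2-SVP (with p functions on hydrogen) in a conductor-like polarizable continuum model of water. Then comes free energy, with a 24.9 kcal/mol barrier above the reactant at its lowest located minimum, in free energy (harmonic, 1 atm) at ωB97M-V/def2-TZVP//B3LYP-D3(BJ)/ma-def2-SVP (with p functions on hydrogen) in a conductor-like polarizable continuum model of water. Give the low modes their own treatment, and you read a 24.8 kcal/mol barrier above the reactant at its lowest located minimum, in free energy (low modes after Grimme, 1 atm) at ωB97M-V/def2-TZVP//B3LYP-D3(BJ)/ma-def2-SVP (with p functions on hydrogen) in a conductor-like polarizable continuum model of water.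

What about the standard state? The standard state of a dissolved species is the reference pressure or concentration at which its free energy is stated. Change it, and you have a 24.9 kcal/mol barrier above the reactant at its lowest located minimum, in free energy (harmonic, 1 M) at ωB97M-V/def2-TZVP//B3LYP-D3(BJ)/ma-def2-SVP (with p functions on hydrogen) in a conductor-like polarizable continuum model of water and a 24.8 kcal/mol barrier above the reactant at its lowest located minimum, in free energy (low modes after Grimme, 1 M) at ωB97M-V/def2-TZVP//B3LYP-D3(BJ)/ma-def2-SVP (with p functions on hydrogen) in a conductor-like polarizable continuum model of water.

From where do you count? Each barrier up to here names its own zero. The minimum at the reactant end of the path is a starting point of its own, and from there you have a 24.2 kcal/mol barrier above the minimum at the reactant end of the path, in electronic energy at ωB97M-V/def2-TZVP//B3LYP-D3(BJ)/ma-def2-SVP (with p functions on hydrogen) in a conductor-like polarizable continuum model of water.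

Where does the step lead? The reaction has a -3.6 kcal/mol reaction energy between the minima at the two ends of the path, in electronic energy at ωB97M-V/def2-TZVP//B3LYP-D3(BJ)/ma-def2-SVP (with p functions on hydrogen) in a conductor-like polarizable continuum model of water. The path also shows a -3.1 kcal/mol reaction energy between the minima at the two ends of the path, in electronic energy at B3LYP-D3(BJ)/ma-def2-SVP (with p functions on hydrogen) in a conductor-like polarizable continuum model of water.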